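`C[C:2](C)(C)[N:1](O)[C:3](N)=[O:7]`

As drawn, N1 carries three groups: a tert-butyl group through its central carbon C2, a hydroxyl group, and C3, the carbonyl carbon of a urea, which also bears an amino group and the oxygen O7: `C[C:2](C)(C)[N:1](O)[C:3](N)=[O:7]>>C[C:2](C)(C)[O:7]/[C:3](N)=[N:1]/O`. The steps of one class all share one pattern of changing bonds between the same elements; in this step a carbon-oxygen bond forms, a carbon-nitrogen bond breaks, a carbon-nitrogen single bond becomes a double bond and a carbon-oxygen double bond becomes a single bond; the members are steps that start from one molecule, taken from two public data sets and computed anew. Of a structure only the changing bonds, and which of them have an atom in common, decide on membership; 10 non-hydrogen atoms is the largest member's size. The reactant is a urea in which N1 bears no hydrogen, while the second nitrogen on C3 is an unsubstituted amino group. C2 carries three methyl groups, and N1 is its one neighbour that is not carbon. O7 is bonded to C3 alone, by the double bond of the carbonyl group. The tert-butyl group passes from N1 to O7, the oxygen two bonds away from N1 through C3. C2-O7 forms and C2-N1 breaks. N1-C3 rises to a double bond, and C3-O7 drops to a single bond. At the saddle point the reacting atoms C2, N1, C3 and O7 form a ring of four atoms. The product `C[C:2](C)(C)[O:7]/[C:3](N)=[N:1]/O` is new in two bonds, C2-O7 and the double bond N1-C3: O7 now bears C2 and C3, N1 bears C3 and the hydroxyl group, and C3 bears O7, N1 and the amino group. Both barriers are electronic energies in the gas phase, counted from the minimum at the reactant end of the path, on geometries from B3LYP-D3(BJ)/def2-SVP. This step's barrier is 71.4 kcal/mol at M06-2X/def2-TZVP and 68.2 kcal/mol at ωB97M-V/def2-TZVP: it moves by -3.2 kcal/mol. That move has a median of -2.3 kcal/mol in its class (122 steps computed alike) and runs from -3.6 kcal/mol to -1.6 kcal/mol in eight of ten: this step lies inside that span. For a next step of this class computed alike: add the class's median to the barrier at M06-2X/def2-TZVP and allow for 1.3 kcal/mol: in eight of ten or more of these steps the sum lay that near the barrier at ωB97M-V/def2-TZVP. If nothing is added, this step's barrier at M06-2X/def2-TZVP is 3.2 kcal/mol off the one at ωB97M-V/def2-TZVP; once the median is added the distance is 0.9 kcal/mol (the sum: 69.1 kcal/mol): within the allowance. This step belongs to the 122 steps counted.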